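The question is which bonds the step `c1ccc([C:4]#[N+:3][CH2-:2])cc1.N#C[C:6]#[C:5]C#N>>N#C[C:6]1=[C:5](C#N)[CH2:2][N:3]=[C:4]1c1ccccc1` makes, between which atoms, and what stands at those atoms. A phenyl group sits on C4, two hydrogens sit on C2, and a cyano group sits on each of C5 and C6. The step drawn here, read from left to right, is a 1,3-dipolar cycloaddition of a nitrile ylide to an alkyne.

The nitrile ylide `[CH2-:2][N+:3]#[C:4]c1ccccc1` is an open chain of three atoms beyond its phenyl group: C4 is triple-bonded to N3, and N3 is singly bonded to C2. Its formal positive charge stands on N3 and its formal negative charge on C2, a methylene end. The alkyne `N#C[C:6]#[C:5]C#N` holds the triple bond C6-C5 between its two cyano groups, and neither alkyne carbon bears a hydrogen. As drawn, the molecule is symmetric, with C5 and C6 as equivalent atoms.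

The product `N#C[C:5]1=[C:6](C#N)[C:4](c2ccccc2)=[N:3][CH2:2]1` is a neutral molecule built on a five-membered ring that contains one nitrogen. Two bonds form: C4-C6 joins the phenyl-bearing carbon to one alkyne carbon, and C2-C5 joins the methylene end to the other. The ring runs through C2, N3, C4, C6 and C5. None of the drawn bonds breaks, and no atom leaves its partner. C6-C5, a triple bond in the alkyne, is a double bond in the product. The carbon-nitrogen triple bond of the ylide is likewise a double bond in the product, and both formal charges are gone.

A reaction energy is the difference between the separate, relaxed molecules of the two sides; only the level of the energy changes: the geometries are those of B3LYP-D3(BJ)/def2-SVP; the comparison is of electronic energies in the gas phase. This step's reaction energy reads -93.8 kcal/mol at B3LYP-D3(BJ)/def2-SVP and -89.9 kcal/mol at B3LYP-D3(BJ)/def2-TZVP; that is a shift of +3.9 kcal/mol. Within the class, over 296 counted steps, the same change of level shifts the reaction energy by +5.6 kcal/mol in the median, by +5.1 kcal/mol to +6.4 kcal/mol in eight of ten; among those counted, this step lies under that span. Given a further step of the class, the estimate of the reaction energy at B3LYP-D3(BJ)/def2-TZVP is the value at B3LYP-D3(BJ)/def2-SVP plus 5.6 kcal/mol, allowing 0.8 kcal/mol, that span's farthest reach from its median; the margin is on the shift between the two levels alone, not on how accurate either level is. On this step: -93.8 kcal/mol plus 5.6 kcal/mol gives -88.2 kcal/mol; at B3LYP-D3(BJ)/def2-TZVP the calculation gives -89.9 kcal/mol, a gap of 1.7 kcal/mol, outside the margin. On the same geometries the more reliable ωB97M-V/def2-TZVP gives this step a reaction energy of -101.5 kcal/mol.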